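Which groups sit on or next to the reacting atoms? The reaction as drawn is `CN=[C:3]=[N:6]C.Clc1ccc([C:4](=[O:5])[OH:1])cc1>>C/N=[C:3](/[NH:6]C)[O:5][C:4](c1ccc(Cl)cc1)=[O:1]`.

The step drawn here, read from left to right, is an addition of a carboxylic acid to a carbodiimide over a ring of six, giving the O-acylisourea.

The carbodiimide has C3 between N6 and an unlabelled nitrogen, with a double bond to each, and each nitrogen carries one methyl group. C3 itself bears no hydrogen.

What does the acid bring to the reacting atoms? Its carboxyl carbon C4 has a double bond to O5 and a single bond to O1, and O1 carries H1. The third neighbour of C4 is a benzene ring with a chlorine para to C4.

Which bonds are made and which are lost? C3-O5 forms, joining the carbonyl oxygen of the acid to the central carbon of the carbodiimide. H1 passes from O1 to N6: O1-H1 breaks and N6-H1 forms.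

What happens to the double bonds at the reacting atoms? N6-C3 drops to a single bond. O5-C4 drops to a single bond, and C4-O1 rises to a double bond.

Which neighbours do the reacting atoms have in the product? O5 stands between two carbons, C3 and C4. N6 has three neighbours: C3, the former H1 and its methyl group. C3 has three neighbours too: O5, N6 and the unlabelled nitrogen.

The level is B3LYP-D3(BJ)/def2-SVP throughout, and the kind of energy is electronic; no structure was relaxed in a solvent model: each such model acts on the gas-phase geometries as they are; every barrier is taken from the separated molecules.

This step has a barrier of 2.4 kcal/mol in a conductor-like polarizable continuum model of acetonitrile and one of 3.4 kcal/mol in the SMD (solvation model based on density) continuum model of acetonitrile; that makes a shift of +1.0 kcal/mol.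

Taking the 47 counted steps of the class together, the median of the shifts is +0.9 kcal/mol, and +0.6 kcal/mol to +1.2 kcal/mol is the span of eight in ten; this step, itself counted, lies within that span.

If a further step of this class is in question, the barrier in the SMD model of acetonitrile is estimated as the one in the conductor-like model of acetonitrile plus 0.9 kcal/mol, plus or minus 0.3 kcal/mol, the farthest that the span runs from its median; the margin speaks of the shift alone and leaves open whether either model is right.

Taking this step as the case, 2.4 kcal/mol plus 0.9 kcal/mol is 3.3 kcal/mol; computed in the SMD model of acetonitrile, the barrier is 3.4 kcal/mol, and that leaves 0.1 kcal/mol, inside the margin; had nothing been added, 1.0 kcal/mol would lie between the two.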